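`C12([CH2:2][N:7]([CH2:5]2)[C:4](=[O:1])[c:3]2cnc(c[n:6]2)Oc2cc(cc3c2cc(o3)C)C(Nc2cnccn2)=O)COC1`

We start at the bond from carbonyl carbon C4 to ring nitrogen N7, the link between a pyrazine-bearing carbonyl and a four-membered azetidine with an oxetane joined spiro at its far corner. Here is the whole molecule on the board: `C12([CH2:2][N:7]([CH2:5]2)[C:4](=[O:1])[c:3]2cnc(c[n:6]2)Oc2cc(cc3c2cc(o3)C)C(Nc2cnccn2)=O)COC1`

What happens here is a rotation about the bond from carbon to nitrogen of a tertiary amide. On the board, O1 sits on C4, C3 is the pyrazine carbon carrying that carbonyl, and C2 and C5 are the two methylenes flanking N7. The energies and coordinates were computed with OrbMol v2, a neural network potential.

The forecaster saw the structures, the kind of step and a remark on the starting form, and no number. It took the two methylenes as equivalent, pictured start and end as nearly equal in energy, and joined them by a single passage through a twisted saddle where the nitrogen lone pair stood roughly perpendicular to the carbonyl system and amide resonance was lost. It reasoned that the electron-poor pyrazine on C4 demanded more donation from nitrogen, which raised the barrier slightly, though aryl conjugation with the carbonyl competed and stabilised the twisted form a little. The small ring, it thought, pinched the angle at N7 and favoured some pyramidal character, which weakened the ground-state resonance and lowered the barrier, while the tied-back ring left little clash with O1 or the pyrazine to release. The electron-withdrawing oxetane, it judged, trimmed nitrogen donation a little further. With no polar stabilisation of the amide ground state in the gas phase, it settled on a moderate barrier. It pictured the axis stretching to a single-bond-like value, held slightly short by the high s-character of the exocyclic bond at a strained nitrogen.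

Now we fill in the other half of the board. Values are gas-phase electronic energy, counted from the starting minimum. The path climbs to a saddle point 11.8 kcal/mol above the start. The path began from one initial conformer. The end lies at 0.3 kcal/mol against the start, which counts as level. The drawing makes C5 and C2 equivalent: the two ends differ only in how the rest is folded. C5 and C2 trade places: C5 is on the side of O1 in the first minimum, C2 in the second minimum.

We write the geometry down atom by atom. In the first minimum C4-N7 is 1.36 Å, at the saddle point 1.44 Å, in the second minimum 1.37 Å. C4-O1 stands at 1.20 Å in the transition structure, against 1.21 Å in the first minimum and 1.21 Å in the second minimum. The sum of the three bond angles at N7 is 345° in the first minimum, about 320° at the saddle and 344° in the second minimum. In the first minimum the torsion O1-C4-N7-C2 is about 145°, at the transition state 50°, in the second minimum about -15°. In the first minimum the torsion O1-C4-N7-C5 is about 15°, at the transition state -51°, in the second minimum about -145°. At the transition state C5 and C2 straddle the carbonyl plane and lean toward O1. A turn about C3-C4 comes with the motion, and the twist about C3-C4 (zero when flat) reads about 0° at the saddle, against about 45° in the first minimum and about 40° in the second minimum. Only one of the two ways over the top was followed.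

Then we hold the forecast against the board. The forecast of 1.44 Å for the axis at the transition state met the computed value. OrbMol v2 was built to copy ωB97M-V/def2-TZVPD. For the barrier the forecast was 14.8 kcal/mol, 3.0 kcal/mol too high.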